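How much of the new ring exists by the time these two molecules reach the top of their climb? We put the reaction on the board: `N#CC[C:5]#[N+:2][S-:7].C/[CH:6]=[N:4]/c1ccc(F)cc1>>C[C@H:6]1[S:7][N:2]=[C:5](CC#N)[N:4]1c1ccc(F)cc1`. The step drawn here, read from left to right, is a 1,3-dipolar cycloaddition of a nitrile sulfide to an imine. Partner A is `N#CC[C:5]#[N+:2][S-:7]`, which bears N2, C5 and S7, and partner B is `C/[CH:6]=[N:4]/c1ccc(F)cc1`, which bears N4 and C6.

Let us walk around the drawing before we turn to any calculation. The reacting end of partner A is a chain of three atoms: C5, N2 and S7, with a formal positive charge on N2 and a formal negative charge on S7. C5 also carries a methylene group that ends in a cyano group, and that cyano group comes through the drawing untouched. Partner B has a double bond between C6 and N4. C6 bears a methyl group and a hydrogen, and N4 bears a benzene ring with a fluorine in its para position.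

The product has a five-membered ring. Going round it we meet C6, S7, N2, C5 and N4, and then C6 again. Two bonds form: C5-N4 and S7-C6. In the drawing, C5-N2 drops to a double bond and N4-C6 drops to a single bond.

That leaves several questions for us. How long are the new bonds at the transition state? How far has each one travelled? Which partner gives electrons to the other? How high is the climb, what does it cost to bend each partner into shape, and where does the step end?

Take the saddle point. The optimised structure has lengths of 2.03 Å for C5-N4 and 2.82 Å for S7-C6 at the transition state. In the product we find C5-N4 measuring 1.39 Å at the product end of the path and S7-C6 measuring 1.87 Å. To speak of how far each bond has come, we fix our terms: the charges are IAO charges and the bond orders are of Wiberg's kind, in the IAO basis. C5-N4 has covered 28% of the way to its product bond order at the transition state, and S7-C6 has covered 22% of the way to its product bond order. The two forming bonds have made 25% of their change in bond order on average. Alongside that stands a synchronicity of 0.88 at the transition state. The two multiple bonds of the partners carry a bond order of 2.21 for C5-N2 at the transition state and a bond order of 1.64 for N4-C6. The saddle point is early.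

Now the electrons. Partner B has given up 0.06 e of charge at the transition state, and partner A has taken up 0.06 e of charge at the transition state. What follows is electronic energy at B3LYP-D3(BJ)/def2-SVP in the gas phase wherever nothing else is named, with each barrier counted from the complex of the two partners. The frontier orbitals offer a gap of 5.1 eV from the HOMO of partner B to the LUMO of partner A in one direction and a gap of 5.3 eV from the HOMO of partner A to the LUMO of partner B in the other.

So how high is the climb? The calculation gives an 8.8 kcal/mol barrier in electronic energy above the complex of the two partners at B3LYP-D3(BJ)/def2-SVP in the gas phase. What does the bending cost? The electronic distortion energy of partner B at B3LYP-D3(BJ)/def2-SVP in the gas phase, 2.7 kcal/mol, is smaller than that of partner A, 14.8 kcal/mol. Against that stands an electronic interaction energy of -23.0 kcal/mol between the two distorted partners at the transition state at B3LYP-D3(BJ)/def2-SVP in the gas phase. And where does the step end? The ring product comes with a reaction energy of -30.4 kcal/mol in electronic energy between the minima at the two ends of the path at B3LYP-D3(BJ)/def2-SVP in the gas phase. On the same geometries the more reliable ωB97M-V/def2-TZVP puts this step's reaction energy about 6 kcal/mol lower than B3LYP-D3(BJ)/def2-SVP does, which would make it about -36 kcal/mol.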